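The bonds that form and break are set by the drawing of this step: `[CuH:4]<-1(<-[CH2:3]=[CH:1]1[C@H](C#N)OC(C(C)(C)C)=O)<-[C]1N(c2c(C)cc(cc2C)C)CCN1c1c(cc(cc1C)C)C>>[Cu:4](<-[C]1N(CCN1c1c(cc(cc1C)C)C)c1c(C)cc(cc1C)C)[CH2:3][CH2:1][C@H](C#N)OC(=O)C(C)(C)C`. In the drawing C1-H4 forms while Cu4-H4 and Cu4-C1 break. What happens here is the shift of a hydride from copper to the inner carbon of a bound alkene. At the start, Cu4 holds the hydrogen H4 and the terminal alkene, which it grips side-on through C1 and C3. The ligands of Cu4 at the start include a dimesityl imidazolidinylidene carbene. C1-C3 is a double bond in this drawing, with C3 as the end carbon and C1 as the inner carbon. C1 carries a stereocentre, which bears a hydrogen, a nitrile group and an ester oxygen, and the ester ends in a tert-butyl group. At the end, C1-C3 is a single bond, C1 is a methylene carbon carrying the former H4, and Cu4-C3 is a bond to an alkyl carbon, with the carbene still on the metal. OrbMol v2 (a neural network potential) supplied geometries and energies; the potential was trained to reproduce ωB97M-V/def2-TZVPD, and a small network, taught at that level on copper hydride insertions that leave copper on the inner carbon and on like steps at other metals, but on none that leave copper on the end carbon, corrected both geometries and energies. Which carbon keeps the copper, and who chose that carbon? The direction of addition was fixed by the drawing and not chosen by the calculation, and the direction that puts Cu4 on C1 is not part of this account. Does the hydride have another target in the molecule, such as the nitrile or the ester? Whether the hydride would take another group of the molecule first was not examined. Which spin state applies along the path? The complex was computed as a singlet at all three points. Only this step of the cycle was computed. The shape comes next, beginning with the hydrogen in transit between Cu4 and C1. Cu4-H4 passes from 1.56 Å at the start to 1.61 Å in the transition structure. At the saddle point C1-H4 comes to 1.59 Å. The metal contact that breaks and the alkene bond follow. At the start Cu4-C1 is 2.00 Å, at the saddle point 2.02 Å. C1-C3 goes from 1.39 Å at the start to 1.44 Å in the transition state. Bond lengths at the end are left out, as too few were checked. The energies complete the walk. The measure is gas-phase electronic energy, from the starting minimum. The step takes a climb of 12.8 kcal/mol to the saddle point. The path started from one starting conformer. The second minimum sits 23.2 kcal/mol below the first. Zero-point energy is left out of the electronic energies, and a hydrogen moves in this step.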